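Both paths start from the same two molecules, `[CH:1]#[N+:9][NH-:5]` and `CCC/[CH:3]=[CH:8]/C`, and both end in a five-membered ring built from the three-atom chain C1, N9, N5 and the two alkene carbons C3 and C8. In the three-atom partner, N9 carries a formal positive charge, N5 a formal negative charge, and C1 and N5 each bear one hydrogen. In the alkene, C3 carries the propyl chain and C8 the methyl group. C1 and N5 are the two ends that must find new partners, and C3 and C8 are the two carbons open to them. Some changes are common to both paths. C3-C8 drops to a single bond. C1-N9, drawn triple in the starting molecule, is drawn double in each product. The formal charges are gone from both rings, and N5 keeps its hydrogen.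

The fork lies in the pairing of the ends. Path 2 is drawn as `[CH:1]#[N+:9][NH-:5].CCC/[CH:3]=[CH:8]/C>>CCC[C@@H:3]1[CH:1]=[N:9][NH:5][C@H:8]1C`. Two bonds form here, C1-C3 and N5-C8, and the ring `CCC[C@@H:3]1[CH:1]=[N:9][NH:5][C@H:8]1C` has the propyl-bearing carbon joined to C1 and the methyl-bearing carbon joined to N5. Path 1 pairs the atoms the other way, as `[CH:1]#[N+:9][NH-:5].CCC/[CH:3]=[CH:8]/C>>CCC[C@H:3]1[NH:5][N:9]=[CH:1][C@@H:8]1C`. Its two new bonds are C1-C8 and N5-C3, and in the ring `CCC[C@H]1NN=C[C@@H]1C` the two substituted carbons have changed places. The two products are constitutional isomers.

Three questions are open. How far have the new bonds come at each transition state? How high is each barrier? And what, if anything, sets the two transition states apart?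

In each path the reacting atoms form a ring of five atoms at the transition state. Following the new bonds requires a convention: the bond orders are of Wiberg's kind, in the IAO basis, at B3LYP-D3(BJ)/def2-SVP. For the pairing of C1 with C3 and of N5 with C8, C1-C3 has covered 27% of the way to its product bond order at the transition state of path 2, and N5-C8 has covered 22% of the way to its product bond order. For the opposite pairing, C1-C8 has covered 27% of the way to its product bond order at the transition state of path 1, and N5-C3 has covered 21% of the way to its product bond order.

The two molecules drawn at the outset are the common starting point of both paths. Unless something else is named, an energy here is an electronic energy at ωB97M-V/def2-TZVP on geometries from B3LYP-D3(BJ)/def2-SVP in the gas phase and a barrier is counted from the separated molecules. With that convention in place, the calculation finds that the barrier in electronic energy above the separated molecules at ωB97M-V/def2-TZVP//B3LYP-D3(BJ)/def2-SVP in the gas phase on path 2, 9.9 kcal/mol, and that on path 1, 9.7 kcal/mol, are about the same. Put as a single gap, the barrier in electronic energy above the separated molecules at ωB97M-V/def2-TZVP//B3LYP-D3(BJ)/def2-SVP in the gas phase of path 1 and that of path 2 lie 0.2 kcal/mol apart, which counts as about the same. On the choice between the two pairings, path 1 and path 2 lie too close to name a winner.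

The third question concerns the saddle points themselves. Set side by side, the two paths are about the same in the mean share of their change in bond order that the two forming bonds have made and the synchronicity, all at the transition state. Along the reaction coordinate, the transition state is early in both paths. The two closed rings can be compared as well, and for them the reaction energy in electronic energy between the separate, relaxed molecules of the two sides at ωB97M-V/def2-TZVP//B3LYP-D3(BJ)/def2-SVP in the gas phase on path 2, -67.8 kcal/mol, and that on path 1, -68.1 kcal/mol, are about the same. One last comparison of the two barriers remains, and the reader may set it beside the earlier one: the barrier in electronic energy above the separated molecules at B3LYP-D3(BJ)/def2-SVP in the gas phase on path 2, 6.6 kcal/mol, and that on path 1, 6.5 kcal/mol, are about the same.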